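`CC(=O)OC[C:9]1=[C:7](C(F)(F)F)[N:2](C)[C:3](=[O:4])[C:5]1=O`

The reactant is a five-membered ring. Its ring atoms run N2, C3, C5, C9, C7. N2 carries a methyl group, C7 the trifluoromethyl group, and C9 a methylene group with the acetate ester on it. C3 and C5 are neighbouring carbonyl carbons, with O4 on C3. The reaction as drawn: `CC(=O)OC[C:9]1=[C:7](C(F)(F)F)[N:2](C)[C:3](=[O:4])[C:5]1=O>>CC(=O)OC[C:9](/[C:7](C(F)(F)F)=[N:2]/C)=[C:5]=O.[C-:3]#[O+:4]`. The step drawn here, read from left to right, is a loss of carbon monoxide from a pyrrole-2,3-dione to an imidoylketene. Two bonds break, N2-C3 and C3-C5, and C3 leaves with O4 as carbon monoxide. In the open chain, N2-C7 rises to a double bond, C9-C7 drops to a single bond, and C5-C9 rises to a double bond, while in the carbon monoxide C3-O4 rises to a triple bond.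

How high is the saddle point on the way there? And what exactly does "the barrier" mean here: what does each kind of energy make of it, and from which minimum is it counted?

Energies are given in electronic energy at ωB97M-V/def2-TZVP//B3LYP-D3(BJ)/def2-SVP in the gas phase, unless something else is named, and a barrier is counted from the reactant at its lowest located minimum. Reaching the saddle point costs a barrier of 46.2 kcal/mol in electronic energy above the reactant at its lowest located minimum at ωB97M-V/def2-TZVP//B3LYP-D3(BJ)/def2-SVP in the gas phase. Now through the kinds of energy, one at a time. The next one brings a barrier of 42.9 kcal/mol in electronic energy with zero-point energy above the reactant at its lowest located minimum at ωB97M-V/def2-TZVP//B3LYP-D3(BJ)/def2-SVP in the gas phase. Then comes a barrier of 43.5 kcal/mol in enthalpy above the reactant at its lowest located minimum at ωB97M-V/def2-TZVP//B3LYP-D3(BJ)/def2-SVP in the gas phase.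

The free energy of activation is the free-energy difference between the saddle point and the reactant, the quantity that enters the rate constant through an exponential. For this step the calculation has a barrier of 41.8 kcal/mol in free energy (harmonic, 1 atm) above the reactant at its lowest located minimum at ωB97M-V/def2-TZVP//B3LYP-D3(BJ)/def2-SVP in the gas phase. With the other treatment of the low modes, the saddle point stands at a barrier of 42.2 kcal/mol in free energy (low modes after Grimme, 1 atm) above the reactant at its lowest located minimum at ωB97M-V/def2-TZVP//B3LYP-D3(BJ)/def2-SVP in the gas phase. Changing the standard state leaves two entries to note: a barrier of 41.8 kcal/mol in free energy (harmonic, 1 M) above the reactant at its lowest located minimum at ωB97M-V/def2-TZVP//B3LYP-D3(BJ)/def2-SVP in the gas phase, and a barrier of 42.2 kcal/mol in free energy (low modes after Grimme, 1 M) above the reactant at its lowest located minimum at ωB97M-V/def2-TZVP//B3LYP-D3(BJ)/def2-SVP in the gas phase.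

Where does the count start? The reactant side holds one molecule, so there are no separated partners to consider. Back in electronic energy, the minimum at the end of the path serves as a starting point of its own, and from there the saddle point stands at a barrier of 45.7 kcal/mol in electronic energy above the minimum at the reactant end of the path at ωB97M-V/def2-TZVP//B3LYP-D3(BJ)/def2-SVP in the gas phase.

The step ends in two molecules, `C/N=C(/C(=C=O)COC(C)=O)C(F)(F)F` and `[C-]#[O+]`. The step shows a reaction energy of 27.4 kcal/mol in electronic energy between the minima at the two ends of the path at ωB97M-V/def2-TZVP//B3LYP-D3(BJ)/def2-SVP in the gas phase. The same step shows a reaction energy of 36.9 kcal/mol in electronic energy between the minima at the two ends of the path at B3LYP-D3(BJ)/def2-SVP in the gas phase.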